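The bonds to be made and broken in `C[Si](C)(C)/[CH:9]=[CH:5]\[CH2:7][SiH3:1]>>C[Si](C)(C)[C@H:9]([CH:5]=[CH2:7])[SiH3:1]` both run to Si1: Si1-C9 forms and Si1-C7 breaks, and the silyl group, with its three hydrogens, passes from one end of a three-carbon chain to the other. The reactant is an open-chain alkene. Its chain runs C7, C5, C9, with the double bond drawn between C5 and C9. C7 is a methylene carbon that bears Si1. C5 bears one hydrogen. C9, the carbon that receives silicon, bears one hydrogen and a trimethylsilyl group, and that group and C7 stand on the same side of the double bond as drawn. In the same step C7-C5 rises to a double bond and C5-C9 drops to a single bond. The product is an isomer of the reactant with a terminal double bond at C7, and C9 is now a saturated stereocentre that bears hydrogen, Si1, the trimethylsilyl group and C5. The numbers of 41 reactions of our own computing, each, as drawn, a 1,3-silyl shift of an allylsilane, stand together on a card (a summary in numbers, counted over reactions of one class) of this reaction's class; they all start from an (E)-crotylsilane with two hydrogens and one further group on silicon, an allylsilane with an (E) group at position 3 and three hydrogens, or two methyl groups and one hydrogen on silicon, or an allylsilane with a (Z) group at position 3 and three hydrogens on silicon. Measured from the minimum at the reactant end of the path, every barrier here is an electronic energy at ωB97M-V/def2-TZVP//B3LYP-D3(BJ)/def2-SVP in the gas phase. The card's barriers: median 48.6 kcal/mol; eight in ten from 42.7 kcal/mol to 51.5 kcal/mol. The card checks itself: one member is left out and estimated by the median of the rest, and so each in turn; the mean miss is 2.6 kcal/mol, and for 54% of the members the estimate comes within two kcal/mol. This reaction's own estimate, made without it, is 48.6 kcal/mol. 45.4 kcal/mol is the barrier from this reaction's own calculation. This reaction's barrier falls inside the span of eight of ten of the card's barriers. The estimate missed by 3.2 kcal/mol, too high; that is larger than the card's mean error of 2.6 kcal/mol. At the saddle point, in eight of ten of the card's reactions Si1-C9 measures between 2.31 Å and 2.41 Å; the card's estimate is 2.35 Å, the calculated length 2.34 Å; in eight of ten of the card's reactions Si1-C7 measures between 2.32 Å and 2.46 Å; the card's estimate is 2.35 Å, the calculated length 2.31 Å.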